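Look at what sits at the reacting atoms, as drawn here: `C[C:9]#[N+:6][O-:5].C1C[C:2](=[O:3])C1>>C[C:9]1=[N:6][O:5][C:2]2(CCC2)[O:3]1`. The step drawn here, read from left to right, is a 1,3-dipolar cycloaddition of a nitrile oxide to a carbonyl group. Take the left-hand molecule, `C[C:9]#[N+:6][O-:5]`, acetonitrile oxide. What does C9 carry? A methyl group, and a triple bond to N6. N6 bears the formal positive charge and is bonded to O5, and O5 bears the formal negative charge. You have a chain of three atoms, C9, N6 and O5, with one substituent on it, and that substituent stands at the carbon end. Now the partner, `[O:3]=[C:2]1CCC1`, cyclobutanone. Its carbonyl carbon C2 has a double bond to O3, and its two remaining bonds run to methylene groups. Those methylene groups belong to a four-membered ring, and C2 is a member of that ring. O3 is bonded to C2 alone. Which atoms meet? The carbon end of the chain goes to the carbonyl oxygen: C9-O3 forms. The oxygen end of the chain goes to the carbonyl carbon: O5-C2 forms. At the saddle point the reacting atoms form a ring of five atoms. What happens to the old multiple bonds? C9-N6 drops to a double bond, and O3-C2 drops to a single bond. What do you get? You get `C[C:9]1=[N:6][O:5][C:2]2(CCC2)[O:3]1`, with a new five-membered ring of C9, N6, O5, C2 and O3. The formal charges on N6 and O5 are gone, C9 keeps its methyl group, and C2 now bears the two oxygens O3 and O5 and is the one atom shared by the new ring and the four-membered ring. Electronic energies in the gas phase, barriers from the separated molecules; both levels on geometries from B3LYP-D3(BJ)/def2-SVP. Between B3LYP-D3(BJ)/def2-SVP and ωB97M-V/def2-TZVP this step's barrier moves by +1.4 kcal/mol: from 10.7 kcal/mol to 12.1 kcal/mol. In its class, 42 steps computed alike, the same change comes to +2.0 kcal/mol in the median and to between +1.5 kcal/mol and +2.7 kcal/mol in eight of ten: this step lies under the lower end of that span. Add the class's median to a barrier at B3LYP-D3(BJ)/def2-SVP: in eight of ten or more of these steps the sum lay within 0.7 kcal/mol of the barrier at ωB97M-V/def2-TZVP; on a next step of the class allow for as much. On this step itself 10.7 kcal/mol with the median added gives 12.7 kcal/mol, 0.6 kcal/mol from the 12.1 kcal/mol at ωB97M-V/def2-TZVP: within that allowance; that allowance is the span's longer side: a step can lie beyond the nearer end of the span and within the allowance; without the median added the miss is 1.4 kcal/mol; this step is one of the 42 steps counted.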